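Let us begin with what the forecaster could see: two structures, the bonds that change, the level, the medium and the question asked. What it could not see is any number from the calculation. We put the step on the board: `Clc1ccccc1[C:4]([CH:1]=[C:10]=[O:7])=[O:8].[CH2:6]=[O:5]>>Clc1ccccc1[C:4]1=[CH:1][C:10](=[O:7])[O:5][CH2:6][O:8]1`. The step drawn here, read from left to right, is a [4+2] cycloaddition of an alpha-oxoketene with a carbonyl compound to a 1,3-dioxin-4-one. Partner A is `[O:7]=[C:10]=[CH:1][C:4](=[O:8])c1ccccc1Cl`, which bears C1, C4, O7, O8 and C10, and partner B is `[CH2:6]=[O:5]`, which bears O5 and C6.

Let us read the drawing slowly. In partner A, O8 is doubly bonded to C4, and C4 also bears the chlorophenyl ring and C1. C1 is doubly bonded to C10, and C10 is doubly bonded to O7. Partner B is one carbon doubly bonded to one oxygen. Going forward from the drawing, O8-C6 and C10-O5 form, C4-C1 rises to a double bond, and O8-C4, C1-C10 and C6-O5 each drop to a single bond. The product carries a six-membered ring.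

Now we follow the forecaster's reasoning, one question at a time. The forecaster reasoned that the carbon between the two cumulated double bonds would be strongly electrophilic. The lone pair of O5 should add there readily. It judged O8 nucleophilic only through its lone pair and expected C6 to be an unactivated electrophile. So the bond from O8 to C6 should lag at the transition state. The forecaster concluded that C10-O5 would be the shorter of the two forming bonds and that O8-C6 would be the longer. The forecaster guessed a length for each.

On the height of the climb, the forecaster reasoned that the electronic barrier should be small and that bringing two molecules together should add an entropic cost in free energy. The forecaster guessed a free-energy barrier from those two contributions. The forecaster expected an early transition state because it judged the reaction strongly exergonic and the attack at C10 easy.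

With that on the left of the board, we turn to the calculation and take the climb first. For the energies, what follows is free energy (harmonic, 1 atm) at ωB97M-V/def2-TZVP on geometries from B3LYP-D3(BJ)/def2-SVP in the gas phase wherever nothing else is named, with each barrier counted from the separated molecules. The calculation gives a barrier of 16.6 kcal/mol in free energy (harmonic, 1 atm) above the separated molecules at ωB97M-V/def2-TZVP//B3LYP-D3(BJ)/def2-SVP in the gas phase. The blind forecast of 22.0 kcal/mol for the barrier in free energy (harmonic, 1 atm) above the separated molecules at ωB97M-V/def2-TZVP//B3LYP-D3(BJ)/def2-SVP in the gas phase came out 5.4 kcal/mol too high. Across the whole step we have a reaction energy in free energy (harmonic, 1 atm) between the separate, relaxed molecules of the two sides at ωB97M-V/def2-TZVP//B3LYP-D3(BJ)/def2-SVP in the gas phase that comes to -15.5 kcal/mol.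

Next we walk over to the geometry. The saddle point is a true one, with a single imaginary frequency of 158i cm-1. Its structure has O8-C6 measuring 2.19 Å at the transition state. The forecast of 2.30 Å for O8-C6 came out 0.11 Å too long, which counts as a hit. At the ketene carbon the optimised structure has C10-O5 measuring 2.16 Å. The forecast of 1.90 Å for C10-O5 came out 0.26 Å too short. For scale, the product ring has O8-C6 measuring 1.42 Å at the product end of the path and C10-O5 measuring 1.38 Å.

What about the electrons? Charges are IAO charges and bond orders are Wiberg bond orders in the IAO basis, at B3LYP-D3(BJ)/def2-SVP. Let us write the frontier levels next to each other. Partner A has the HOMO of partner A at -7.1 eV at B3LYP-D3(BJ)/def2-SVP and the LUMO of partner A at -1.9 eV at B3LYP-D3(BJ)/def2-SVP. Partner B has the HOMO of partner B at -7.4 eV at B3LYP-D3(BJ)/def2-SVP and the LUMO of partner B at -1.3 eV at B3LYP-D3(BJ)/def2-SVP. The gap from the HOMO of partner B to the LUMO of partner A at B3LYP-D3(BJ)/def2-SVP, 5.4 eV, is smaller than the gap from the HOMO of partner A to the LUMO of partner B at B3LYP-D3(BJ)/def2-SVP, 5.9 eV. Does charge pass between the two at the saddle point? We find a net charge of -0.01 e on partner A at the transition state and a net charge of 0.01 e on partner B at the transition state.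

What does it cost to reach that shape? The electronic distortion energy of partner A at B3LYP-D3(BJ)/def2-SVP in the gas phase, 10.1 kcal/mol, is larger than that of partner B, 1.1 kcal/mol. Against that cost stands an electronic interaction energy of -13.0 kcal/mol between the two distorted partners at the transition state at B3LYP-D3(BJ)/def2-SVP in the gas phase.

Now we ask how far the bonds have come. The bond order of O8-C6 at the transition state, 0.17, and that of C10-O5, 0.17, are about the same. Within partner A we find a bond order of 1.19 for C4-C1 at the transition state, a bond order of 1.48 for C1-C10 and a bond order of 1.63 for O8-C4. The two remaining carbon-oxygen bonds show a bond order of 1.77 for C6-O5 and a bond order of 2.08 for O7-C10. Looking at the motion across the saddle point, O8-C6 makes up 29% of the stretching of the two forming bonds in the imaginary mode, and C10-O5 makes up 71% of the stretching of the two forming bonds in the imaginary mode. In terms of progress, O8-C6 has covered 16% of the way to its product bond order at the transition state, and C10-O5 has covered 17% of the way to its product bond order. On average the two forming bonds stand at 16% of their change in bond order. At the transition state, C10-O5 and O8-C6 are about equally far along. The blind forecast that the transition state would be early holds: this is an early transition state.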